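`c1cc([C:6]([CH:7]=[C:5]=[O:8])=[O:10])ccn1.C[C:9]#[CH:1]>>C[c:9]1[c:5](=[O:8])[cH:7][c:6](-c2ccncc2)[o:10][cH:1]1`

`CC[C:6](=[O:10])[CH:7]=[C:5]=[O:8].C[C:9]#[CH:1]>>CC[c:6]1[o:10][cH:1][c:9](C)[c:5](=[O:8])[cH:7]1`

Read from left to right, both reactions drawn here are of one class: each is a [4+2] cycloaddition of an alpha-oxoketene with an alkyne to a 4H-pyran-4-one.

The 4-pyridyl member and the ethyl member share the alkyne, propyne, with hydrogen on C1 and a methyl group on C9, and they share the reacting chain of the other partner: a ketone carbon C6 with its oxygen O10, joined to the ketene unit in which C7 carries hydrogen and C5 carries O8. In both, two bonds form, O10-C1 and C5-C9, and none breaks. Among the remaining bonds, O10-C6 drops to a single bond, C7-C5 drops to a single bond, C6-C7 rises to a double bond, and the triple bond C1-C9 becomes a double bond. The one group that is changed stands on C6: a pyridine ring joined through the carbon opposite its nitrogen in the 4-pyridyl member, an ethyl group joined through its methylene carbon in the ethyl member. C6 takes part in neither new bond, but it is bonded directly to O10, an atom of O10-C1, and its own bonds to O10 and C7 change order. Each product has a six-membered ring of O10, C1, C9, C5, C7 and C6, with O8 as a carbonyl oxygen on C5, the methyl group on C9 and the changed group on C6.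

The two barriers have one kind of zero: the separated molecules; the energies at both levels rest on the geometries optimised at B3LYP-D3(BJ)/def2-SVP; the kind of energy and the medium stay the same throughout: electronic energy, in the gas phase; a gap is called only where it is larger than 1.0 kcal/mol.

The 4-pyridyl member comes to a barrier of 16.0 kcal/mol at B3LYP-D3(BJ)/def2-SVP, the ethyl member to one of 16.8 kcal/mol, a gap of 0.8 kcal/mol: too close to call.

The barriers at B3LYP-D3(BJ)/def2-TZVP are 19.8 kcal/mol for the 4-pyridyl member and 21.0 kcal/mol for the ethyl member: the two lie 1.2 kcal/mol apart, and the 4-pyridyl member has the lower barrier.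

The 4-pyridyl member's barrier moves by +3.8 kcal/mol from B3LYP-D3(BJ)/def2-SVP to B3LYP-D3(BJ)/def2-TZVP, the ethyl member's by +4.2 kcal/mol; the gap between the two, counted as the ethyl member's barrier less the 4-pyridyl member's, changes from +0.8 kcal/mol to +1.2 kcal/mol, by 0.4 kcal/mol.

Among 299 counted pairs that 216 reactions of the class form, 3.6 kcal/mol is the median size of a barrier's move and 0.3 kcal/mol that of a gap's; eight of ten gaps move by 0.6 kcal/mol or less; of the 196 pairs whose gap is called at B3LYP-D3(BJ)/def2-SVP, the order is kept at B3LYP-D3(BJ)/def2-TZVP by 179, turned round by none and too close to call for 17; the count holds this pair too.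

Turning to a further pair of the class, the gap at B3LYP-D3(BJ)/def2-SVP carries over to B3LYP-D3(BJ)/def2-TZVP as it is, within 0.6 kcal/mol in eight cases of ten; a barrier by itself moves by 3.6 kcal/mol in the median, at least twice as far as a gap (0.3 kcal/mol); these numbers leave aside how near either level comes to the truth.

This pair's own move of the gap, 0.4 kcal/mol, lies within the 0.6 kcal/mol of eight in ten; and an order that cannot be called at B3LYP-D3(BJ)/def2-SVP is called at B3LYP-D3(BJ)/def2-TZVP: the lower barrier is the 4-pyridyl member's.

How often such an estimate holds was counted on some computed cases of the class; for further cases it may hold less often.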